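How high is the barrier when one ring system of this molecule swings past the other? Turn first to the drawing.

`c1ccc2cc[c:5]([OH:3])[c:4](-[c:10]3[cH:8]ccc4ccc[cH:9][c:7]34)[c:6]2[n:2]1`

You see a naphthalene unit and a quinoline unit joined by the single bond C4-C10, and that bond is the moving part. No bond forms or breaks: this is the passage of two joined aromatic rings through a common plane. Next to the axis, C7 belongs to a fused ring, C8 bears a hydrogen, C5 bears a hydroxy group and C6 belongs to a fused ring. A neural network potential named OrbMol v2 provided the energies and coordinates.

The forecaster began with the starting form and placed the rings close to perpendicular, because both sides of the bond were crowded and conjugation across it could not compete. A twist a little short of perpendicular seemed likely, since the hydroxy group could lean toward the electron cloud of the naphthalene unit. In the flat form in question, fusion carbon faced fusion carbon, and the forecaster judged this the harsher arrangement, with H9 driven into a cove-like pocket against N2. Had N2 been a carbon with its own hydrogen, the forecaster reasoned, the hydrogens would have collided severely, but the lone pair on N2 was smaller and mildly attracted to H9, and much of that penalty was thought to disappear. On the other edge, O3 was expected to press against H8, an ordinary contact made worse as the central bond splayed away from the cove, while the hydroxy hydrogen turned aside. The forecaster pictured a strongly distorted transition state, with buckled rings and a stretched central bond. On those grounds the forecaster committed to a barrier well below the severe one imagined for the all-carbon case.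

Now set that beside the calculation. The zero is the starting minimum, with gas-phase electronic energy. The rotation demands a climb of 32.8 kcal/mol to the saddle point. The path started from a single initial conformer. The end lies at 0.0 kcal/mol against the start, which counts as level. For the barrier the forecast came to 19.0 kcal/mol, 13.8 kcal/mol too low.

Which atoms meet at the top? At the transition state C5 faces C8 and C6 faces C7. A second flat form, C5 beside C7, was left out. On the edge where C5 faces C8, the closest contact at the transition state is O3···H8 at 2.02 Å. At the saddle point, where C6 meets C7, N2···H9 is down to 2.07 Å.

How far does the axis turn? At the saddle point the twist about C4-C10 comes to 16°; it is about 75° in the form it leaves and about 75° in the form it reaches. The torsion C5-C4-C10-C7 measures 161° at the transition state. For the twist at the start the forecast was 80°, about 5° too wide.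

How does the frame give way? C4-C10 moves from 1.49 Å in the form it leaves to 1.52 Å at the saddle point and to 1.49 Å in the form it reaches. The angle C6-C4-C10 reads 128° at the transition state, against 121° in the form it leaves and 121° in the form it reaches. The potential imitates ωB97M-V with def2-TZVPD.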